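A: Take the structures as the forecaster did: `[CH:3](=[CH2:6])C(n1c(=O)n(c2ccccc12)C(=C)C)=O.[C:8](C1CCCCC1)#[N+:4][O-:9]>>O=c1n(c2ccccc2n1C(C)=C)C([C@@H:3]1[CH2:6][C:8](=[N:4][O:9]1)C1CCCCC1)=O`. It thought, before anything else, of a single early transition state with uneven bond formation.

B: What is the step as drawn?

A: In kind, the step is a cycloaddition of a nitrile oxide to a terminal alkene.

B: And what did the forecaster have to work with?

A: The forecaster was shown the structures, the bonds that change, the method and the questions, and no number.

B: What made it say early?

A: The forecaster pictured the bent dipole giving up part of its linearity. The alkene would only begin to pyramidalize.

B: Which bond did it put in front?

A: It expected C6-C8 to lead. The forecaster reasoned that C8 should carry the larger frontier orbital coefficient and that C6 should lie open to attack. The C3-O9 contact should lag, and it should be the longer of the two in any case.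

B: What about the group on the alkene?

A: It reasoned that the ring nitrogen would share its lone pair with the urea-like carbonyl. The acyl group on that nitrogen should then be a fairly strong acceptor, somewhat like an activated imide. That should polarize the alkene and lower the barrier. The electrophilic site should fall at C6, which should favour the C6-C8 bond further. The cyclohexyl group on C8 should add only a mild donor effect and a small penalty.

B: Did it take all of that lowering at face value?

A: The forecaster thought that some of it should vanish, since the count would begin from the two partners bound to each other.

B: Now the calculation. What stands behind its numbers?

A: Behind the structures and energies stands the neural network potential OrbMol v2. The potential aims to copy ωB97M-V/def2-TZVPD. A small network taught on like steps at the potential's target DFT level corrected both geometries and energies. A word on the energies: gas-phase electronic energy is meant, measured from the partners' complex.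

B: How high is the step?

A: The step has a barrier that comes to 19.2 kcal/mol. The blind forecast of 14.0 kcal/mol for the barrier came out 5.2 kcal/mol too low. The barrier is counted from a single conformer and arrangement of the partners, and a lower one is not ruled out.

B: And overall?

A: Overall this step has a -38.2 kcal/mol reaction energy from one end of the path to the other.

B: What do the bonds look like at the transition state?

A: GFN2-xTB provided both the charges and the Wiberg bond orders. The two new bonds appear as C6-C8 with a bond order of 0.30 at the saddle point and C3-O9 with a bond order of 0.17. Inside the partners the calculation shows C6-C3 with a bond order of 1.62, C8-N4 with a bond order of 2.08 and N4-O9 with a bond order of 1.38.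

B: Where does the charge sit?

A: The substrate has taken up electron density at the transition state, and the cyclohexyl nitrile oxide has given up electron density at the saddle point.

B: Now the distances, C6-C8 to begin with.

A: The product carries C6-C8 measuring 1.51 Å at the path's product end, set against a C6-C8 distance of 2.10 Å in the transition state. The guess of 2.20 Å for C6-C8 came out 0.10 Å too long.

B: And C3-O9?

A: The product has C3-O9 measuring 1.43 Å at the product end, beside C3-O9 measuring 2.32 Å in the transition state. The guess of 2.45 Å for C3-O9 ended up 0.13 Å too long.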